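`C[C@@:6]1(c2ccc(Cl)cc2)[CH2:5][C:4](=O)[O:7]1`

Ring fragmentation, notes for later. C6 carries a methyl group and a para-chlorophenyl ring, and it is bonded to the ring oxygen O7 and to the methylene carbon C5. C5 has two hydrogens and no other group; its second ring neighbour is C4. C4 is a carbonyl carbon, double-bonded to an oxygen outside the ring and single-bonded to O7. Go round those bonds and the ring closes with four atoms: C4, C5, C6, O7. So the reactant is a four-membered lactone, with C6 as its stereocentre. No formal charge stands anywhere in it.

Written out, the reaction is `C[C@@:6]1(c2ccc(Cl)cc2)[CH2:5][C:4](=O)[O:7]1>>C[C:6](c1ccc(Cl)cc1)=[CH2:5].O=[C:4]=[O:7]`. Reading across the arrow, one molecule becomes two, `[CH2:5]=[C:6](C)c1ccc(Cl)cc1` and `O=[C:4]=[O:7]`. Two bonds break: C5-C4 and C6-O7. They lie on opposite sides of the ring, so the ring is cut into two pairs of atoms. C5 stays with C6, and C5-C6 rises to a double bond. O7 stays with C4, and O7-C4 rises to a double bond. C4 ends up with two double bonds to oxygen, and that fragment is carbon dioxide. C5 becomes the methylene end of the alkene, and C6 becomes the alkene carbon bearing the methyl group and the aryl ring. No bond to the methyl group, the aryl ring or the chlorine changes. The stereocentre at C6 is gone on the product side, and neither product has a formal charge.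

What I want to know now: how high is the saddle point between the lactone and this pair of products?

Energies are electronic, at B3LYP-D3(BJ)/def2-SVP; the barrier is counted from the minimum at the reactant end of the path; each number in a solvent rests on single points at the gas-phase geometries and is set against the gas phase; 0.5 kcal/mol or less counts as about the same. For this cleavage of the ring, the calculation finds a barrier of 30.4 kcal/mol in the gas phase. For acetonitrile, the conductor-like model lowers the barrier by 6.7 kcal/mol; SMD lowers it by 6.0 kcal/mol. For toluene, the conductor-like model lowers the barrier by 3.4 kcal/mol; SMD lowers it by 2.9 kcal/mol. In the conductor-like model the barrier comes out 3.3 kcal/mol lower in acetonitrile than in toluene. Charges are IAO charges. The labelled atoms are the ring atoms of the lactone as drawn, C4, C5, C6 and O7, and at them C5-C4 and C6-O7 break while C5-C6 and O7-C4 rise to double bonds. The labelled atoms bear 0.23 e more charge, whatever its sign, at the transition state than at the reactant end of the path. In every 100 steps computed alike whose labelled atoms bear over 0.10 e more charge, signs aside, at the transition state, acetonitrile in the conductor-like model lowers the barrier in 64, raises it in 15 and leaves it about the same in 21: this step belongs to the 64 with the lower barrier; in SMD acetonitrile lowers this step's barrier.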